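I start with the drawing. The reactant is `Clc1ccc([C:4]2=[CH:5][CH:8]=[CH:2][C@H:1]2[SiH3:3])cc1`. It has a five-membered carbon ring. C1 is the one saturated ring carbon, and it carries the silyl group and a hydrogen. C1 has two ring neighbours. C2 carries a hydrogen. C4 carries the para-chlorophenyl group. The ring double bonds are drawn at C5-C4 and C2-C8. Silicon can move to either neighbour of C1, and that is the fork.

I take path 1: `Clc1ccc([C:4]2=[CH:5][CH:8]=[CH:2][C@H:1]2[SiH3:3])cc1>>Clc1ccc([C:4]2=[CH:1][C@H:2]([SiH3:3])[CH:8]=[CH:5]2)cc1`. Here Si3-C2 forms and Si3-C1 breaks. C1-C4 rises to a double bond, and C8-C5 rises to a double bond. C2-C8 drops to a single bond, and C5-C4 drops to a single bond.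

Now path 2: `Clc1ccc([C:4]2=[CH:5][CH:8]=[CH:2][C@H:1]2[SiH3:3])cc1>>Clc1ccc([C@@:4]2([SiH3:3])[CH:1]=[CH:2][CH:8]=[CH:5]2)cc1`. Here Si3-C4 forms and Si3-C1 breaks. C1-C2 rises to a double bond, and C5-C8 rises to a double bond. C4-C5 drops to a single bond, and C8-C2 drops to a single bond.

What would one expect from these structures? The forecaster reasoned that the difference would come from the aryl group on C4. It reasoned that the aryl ring could accept negative charge on C4, and that this would help path 2 slightly. The forecaster argued that path 2 would also carry penalties. Silicon would have to pass over a carbon that already bears the aryl ring. Its product would put silicon and the aryl ring on one quaternary carbon, and the aryl ring would lose its conjugation with the diene. Path 1 would keep the aryl ring conjugated on a diene carbon and would bring silicon to a plain methine. The forecaster judged that these penalties would outweigh the help from the aryl ring. The forecaster expected that path 1 would have the lower barrier. It also guessed a size for the gap.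

Unless something else is named, an energy here is an electronic energy at ωB97M-V/def2-TZVP on geometries from B3LYP-D3(BJ)/def2-SVP in the gas phase, and a barrier is counted from the reactant at its lowest located minimum. On the order of the two paths, the blind forecast that path 1 would have the lower barrier holds: the barrier in electronic energy above the reactant at its lowest located minimum at ωB97M-V/def2-TZVP//B3LYP-D3(BJ)/def2-SVP in the gas phase on path 2, 14.5 kcal/mol, is higher than that on path 1, 12.6 kcal/mol. The blind forecast of 3.0 kcal/mol for the gap by which path 1 would lie below the other, both barriers taken in electronic energy above the reactant at its lowest located minimum at ωB97M-V/def2-TZVP//B3LYP-D3(BJ)/def2-SVP in the gas phase, came out 1.1 kcal/mol too large, which counts as a hit.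

Now I go to the saddle points. The bond orders are of Wiberg's kind, in the IAO basis and the charges are IAO charges, at B3LYP-D3(BJ)/def2-SVP. I take the new bond to silicon on each path. Si3-C2 stands at 52% of its change in bond order at the transition state of path 1, and Si3-C4 stands at 53% of its change in bond order at the transition state of path 2. The transition state is central in both paths. Next comes the old bond to silicon, with the atoms at its ends. The two paths are about the same in the share of its change in bond order that Si3-C1 has made, the charge on Si3 and the charge on C1, all at the transition state.

The paths part at the carbon that takes silicon. I look at that carbon on each path. Path 1 shows a charge of -0.25 e on C2 at the transition state of path 1, and path 2 shows a charge of -0.10 e on C4 at the transition state of path 2.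

I move on to the products. The path 1 product is `[SiH3:3][C@@H:2]1[CH:8]=[CH:5][C:4](c2ccc(Cl)cc2)=[CH:1]1`, with the aryl ring on C4 and a double bond from C4 to C1. The path 2 product is `[SiH3:3][C:4]1(c2ccc(Cl)cc2)[CH:1]=[CH:2][CH:8]=[CH:5]1`, with silicon and the aryl ring both on C4. The reaction energy in electronic energy between the separate, relaxed molecules of the two sides at ωB97M-V/def2-TZVP//B3LYP-D3(BJ)/def2-SVP in the gas phase on path 1, 0.7 kcal/mol, is lower than that on path 2, 5.4 kcal/mol.

Now I commit. Path 1 is favoured over path 2, of the paths computed, and the barrier in electronic energy above the reactant at its lowest located minimum at ωB97M-V/def2-TZVP//B3LYP-D3(BJ)/def2-SVP in the gas phase of path 2 lies 1.9 kcal/mol above that of path 1.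

One check remains. I go back to the method that gave the geometries. There, the barrier in electronic energy above the reactant at its lowest located minimum at B3LYP-D3(BJ)/def2-SVP in the gas phase on path 2, 17.2 kcal/mol, is higher than that on path 1, 14.7 kcal/mol.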